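The ketene `O=[C:2]=[CH:8]F` carries a fluorine atom and a hydrogen on C8, and C2 is bonded to C8 and to its terminal oxygen. The aldehyde `[O:5]=[CH:9]CC1CCCC1` has a hydrogen on C9, and next to C9 stands a methylene group that leads to a cyclopentane ring. O5 is the carbonyl oxygen. Fluorine sits directly on a reacting carbon, whereas the five-membered ring is held one methylene group away from C9.

What has to happen between the two molecules? Two new bonds are needed: C8-C9 forms and C2-O5 forms. In the same step C8-C2 drops to a single bond and C9-O5 drops to a single bond. The product `O=C1O[C@@H](CC2CCCC2)[C@H]1F` is a four-membered lactone, with the fluorine and the cyclopentylmethyl group on neighbouring ring carbons.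

Where does the energy of this step come from? The saddle point and the minima on both sides were optimised at B3LYP-D3(BJ)/def2-SVP, and every other level here is a single point on those geometries. How high is the barrier, and how far does its number differ from level to level? What separates the two ends of the path?

The shifts come next, and a convention goes with them: barriers are counted from the complex of the two partners; unless something else is named they are given in electronic energy, in the gas phase, at B3LYP-D3(BJ)/def2-SVP. Among the single points, one functional name comes back from the geometry's own level, and that level is taken up to begin with. In electronic energy in the gas phase, the change from B3LYP-D3(BJ)/def2-SVP to B3LYP/6-31G(d)//B3LYP-D3(BJ)/def2-SVP moves the barrier, counted from the complex of the two partners, by 0.1 kcal/mol, which counts as about the same.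

The three remaining levels share one basis set and are taken one functional after another. Of these, in electronic energy in the gas phase, the change from B3LYP-D3(BJ)/def2-SVP to M06-2X/def2-TZVP//B3LYP-D3(BJ)/def2-SVP raises the barrier, counted from the complex of the two partners, by 2.8 kcal/mol. Next, in electronic energy in the gas phase, the change from B3LYP-D3(BJ)/def2-SVP to PBE0-D3(BJ)/def2-TZVP//B3LYP-D3(BJ)/def2-SVP lowers the barrier, counted from the complex of the two partners, by 2.7 kcal/mol. Finally, in electronic energy in the gas phase, the change from B3LYP-D3(BJ)/def2-SVP to ωB97M-V/def2-TZVP//B3LYP-D3(BJ)/def2-SVP raises the barrier, counted from the complex of the two partners, by 1.9 kcal/mol.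

What, then, are the barriers themselves, level by level? On the geometries optimised at B3LYP-D3(BJ)/def2-SVP, the saddle point's and those of the minima on both sides, the barrier in electronic energy above the complex of the two partners in the gas phase comes to 15.8 kcal/mol at B3LYP-D3(BJ)/def2-SVP, 15.7 kcal/mol at B3LYP/6-31G(d), 18.6 kcal/mol at M06-2X/def2-TZVP, 13.1 kcal/mol at PBE0-D3(BJ)/def2-TZVP and 17.6 kcal/mol at ωB97M-V/def2-TZVP.

That leaves the two ends of the path. From the geometry's own level comes a reaction energy of -37.3 kcal/mol in electronic energy between the minima at the two ends of the path at B3LYP-D3(BJ)/def2-SVP in the gas phase. Beside it stands a reaction energy of -38.3 kcal/mol in electronic energy between the minima at the two ends of the path at B3LYP/6-31G(d)//B3LYP-D3(BJ)/def2-SVP in the gas phase. Then come a reaction energy of -38.5 kcal/mol in electronic energy between the minima at the two ends of the path at M06-2X/def2-TZVP//B3LYP-D3(BJ)/def2-SVP in the gas phase and a reaction energy of -42.9 kcal/mol in electronic energy between the minima at the two ends of the path at PBE0-D3(BJ)/def2-TZVP//B3LYP-D3(BJ)/def2-SVP in the gas phase. The remaining single point has a reaction energy of -39.6 kcal/mol in electronic energy between the minima at the two ends of the path at ωB97M-V/def2-TZVP//B3LYP-D3(BJ)/def2-SVP in the gas phase.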